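`c12c(cc(cc2)-c2ccc(cc2)C(F)(F)F)cc([cH:2][c:1]1[O:5][C:4](C)(C)[CH:9]=[CH2:3])C(O)=O`

Two methyl groups and a vinyl group sit on C4, the carbon that carries O5 in the reaction as drawn: `c12c(cc(cc2)-c2ccc(cc2)C(F)(F)F)cc([cH:2][c:1]1[O:5][C:4](C)(C)[CH:9]=[CH2:3])C(O)=O>>C1=C([C@@H:2]([CH2:3][CH:9]=[C:4](C)C)[C:1](=[O:5])c2ccc(-c3ccc(C(F)(F)F)cc3)cc12)C(O)=O`. The other partner of O5 is C1. The reactant has two fused six-membered rings, and C1 is one of their carbons. Its neighbour C2 bears one hydrogen and stands next to the ring carbon with the carboxylic acid group. The trifluoromethylphenyl group sits on the other ring, away from these atoms in the drawing.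

Read left to right, the step is the Claisen rearrangement of an allyl aryl ether.

Which bonds have to change? C3-C2 forms and C4-O5 breaks. C1-C2 falls to a single bond, and O5-C1 becomes a double bond. C9-C4 rises to a double bond, and C3-C9 falls to a single bond. In the product C1 is a carbonyl carbon, and C2 bears one hydrogen and the new chain.

How long are the bonds in question? For the one that breaks, the computation returns C4-O5 at 1.46 Å at the start of the path; for the one that forms, it has C3-C2 at 1.56 Å at the product end. Between those pictures stands the saddle point, with C3-C2 of length 2.21 Å and C4-O5 at 2.08 Å at the saddle point.

A second measure goes with each bond: GFN2-xTB gave the Wiberg bond orders. What does it say for the bonds that form and break? The computed structure shows C3-C2 with a bond order of 0.31 in the transition structure and C4-O5 with a bond order of 0.29.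

And the bonds around C1 and in the chain of C4, C9 and C3? Around C1 there is C1-C2 with a bond order of 1.25, beside O5-C1 with a bond order of 1.44. The chain shows C9-C4 with a bond order of 1.37, beside C3-C9 with a bond order of 1.52.

How large is the barrier, and how does the product stand against the reactant? Barriers count from the minimum on the reactant side, in gas-phase electronic energy, unless said otherwise. Behind structures and energies stands OrbMol v2 (a neural network potential). The step has a barrier that comes to 28.3 kcal/mol. It comes with a reaction energy of -2.5 kcal/mol between the minima at either end. The barrier is that of a single starting conformer. The potential mimics ωB97M-V with def2-TZVPD. A correction fitted to DFT on related steps lowered the energy of the saddle point by three tenths of a kcal/mol.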